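`C[C@H:6]1[O:2][C:3](=O)[CH2:5][CH:1]=[C:4]1F`

One position changes in this series, the group on C4, and six groups are tried there: fluoro, trifluoroacetyl, methoxycarbonyl, bromo, propanoyl and trimethylsilyl. Each reactant is a cyclic ester with a ring of six atoms, and `C[C@H:6]1[O:2][C:3](=O)[CH2:5][CH:1]=[C:4]1F`, the fluoro member, can stand as the model.

What happens to that ring in every member? Going round it from C6, the atoms are O2, C3, C5, C1 and C4, and then C6 again. The ring comes apart into carbon dioxide and a diene, as in `C[C@H:6]1[O:2][C:3](=O)[CH2:5][CH:1]=[C:4]1F>>C/[CH:6]=[C:4](\F)[CH:1]=[CH2:5].O=[C:3]=[O:2]`. Two bonds break, C5-C3 and C6-O2. No bond forms between atoms that were apart. The remaining changes lie in the fragments: C5-C1 rises to a double bond, C4-C6 rises to a double bond, and O2-C3 rises to a double bond, while C1-C4 drops to a single bond. C3 leaves with O2 and its carbonyl oxygen. The group stays on C4, which becomes an inner carbon of the diene, flanked by C1 and C6.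

Where does the varied group stand relative to these changes? It sits on a ring atom that takes part in them. C4 is bonded directly to C6, the carbon that gives up O2. C5, the carbon that gives up C3, is joined to C4 through C1.

Which atom of the group touches C4? That sorts the members into three sets. In the fluoro and bromo members it is a halogen. In the trifluoroacetyl, methoxycarbonyl and propanoyl members it is a carbonyl carbon, which bears a further oxygen in the methoxycarbonyl group and a further carbon in the other two. In the trimethylsilyl member it is a silicon atom with three methyl groups.

How high is the barrier to this breakup? Barriers are counted from the reactant at its lowest located minimum; unless something else is named they are given in electronic energy, in the gas phase, at ωB97M-V/def2-TZVP//B3LYP-D3(BJ)/def2-SVP. Side by side, the barrier in electronic energy above the reactant at its lowest located minimum at ωB97M-V/def2-TZVP//B3LYP-D3(BJ)/def2-SVP in the gas phase for the fluoro member, 44.0 kcal/mol, and that for the trifluoroacetyl member, 43.7 kcal/mol, are about the same. In the next pair, the barrier in electronic energy above the reactant at its lowest located minimum at ωB97M-V/def2-TZVP//B3LYP-D3(BJ)/def2-SVP in the gas phase for the methoxycarbonyl member, 43.0 kcal/mol, and that for the bromo member, 43.6 kcal/mol, are about the same. For the remaining two, the barrier in electronic energy above the reactant at its lowest located minimum at ωB97M-V/def2-TZVP//B3LYP-D3(BJ)/def2-SVP in the gas phase for the propanoyl member, 44.1 kcal/mol, is higher than that for the trimethylsilyl member, 42.5 kcal/mol. Over the whole series the calculation finds a range of 1.6 kcal/mol between the lowest and the highest value of the barrier in electronic energy above the reactant at its lowest located minimum at ωB97M-V/def2-TZVP//B3LYP-D3(BJ)/def2-SVP in the gas phase in the series. Beside it stands a range of 1.8 kcal/mol between the lowest and the highest value of the barrier in electronic energy above the reactant at its lowest located minimum at B3LYP-D3(BJ)/def2-SVP in the gas phase in the series.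

Does the reaction energy change from member to member along with the barrier? In rising order of the reaction energy in electronic energy between the separate, relaxed molecules of the two sides at ωB97M-V/def2-TZVP//B3LYP-D3(BJ)/def2-SVP in the gas phase: the fluoro member, 0.1 kcal/mol; the bromo member, 1.8 kcal/mol; the trifluoroacetyl member, 8.0 kcal/mol, and the methoxycarbonyl member, 8.2 kcal/mol, and the trimethylsilyl member, 8.7 kcal/mol, and the propanoyl member, 8.9 kcal/mol, about the same.

What does the transition state look like, then? The bond orders are of Wiberg's kind, in the IAO basis and the charges are IAO charges, at B3LYP-D3(BJ)/def2-SVP. The transition state is central in all six members. Which of C5-C3 and C6-O2 has come further? Two members from different sets can speak here: at the transition state of the trimethylsilyl member, C6-O2 is further along than C5-C3, and at the transition state of the trifluoroacetyl member, C5-C3 is less advanced than C6-O2.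

How long is the carbon-oxygen bond at that point in each member? In rising order of the length of C6-O2 at the transition state: the trifluoroacetyl member, 2.12 Å; the methoxycarbonyl member, 2.17 Å, and the propanoyl member, 2.18 Å, and the bromo member, 2.19 Å, and the fluoro member, 2.19 Å, about the same; the trimethylsilyl member, 2.24 Å.

And the carbon-carbon bond that breaks? With a halogen or silicon on C4, the optimised structures have C5-C3 measuring 1.74 Å at the transition state of the fluoro member, C5-C3 measuring 1.77 Å at the transition state of the bromo member and C5-C3 measuring 1.78 Å at the transition state of the trimethylsilyl member. With a carbonyl carbon on C4, they have C5-C3 measuring 1.87 Å at the transition state of the trifluoroacetyl member, C5-C3 measuring 1.82 Å at the transition state of the methoxycarbonyl member and C5-C3 measuring 1.83 Å at the transition state of the propanoyl member.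

What charge stands on the ring carbon next to the varied position, the one that gives up O2? In the same sets, the halogens and silicon give C6 with a charge of 0.03 e at the transition state of the fluoro member, C6 with a charge of 0.06 e at the transition state of the bromo member and C6 with a charge of 0.08 e at the transition state of the trimethylsilyl member. The carbonyl groups give C6 with a charge of 0.11 e at the transition state of the trifluoroacetyl member, C6 with a charge of 0.09 e at the transition state of the methoxycarbonyl member and C6 with a charge of 0.10 e at the transition state of the propanoyl member.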